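How high is the barrier of this step, and how does its number change with the kind of energy quoted?

In `CC(=O)/[CH:2]=[N+:3](/C)[O-:5].C[C:4](C)=[CH:8]C(F)(F)F>>CC(=O)[C@@H:2]1[N:3](C)[O:5][C:4](C)(C)[C@@H:8]1C(F)(F)F` two bonds have to be made, C2-C8 and O5-C4, while C2-N3 and C8-C4 each drop to a single bond. C2 carries the acetyl group and one hydrogen. N3 carries a methyl group and is bonded to O5, with a formal positive charge on N3 and a formal negative charge on O5. C4 carries two methyl groups, and C8 carries the trifluoromethyl group and one hydrogen. The ring that closes holds five atoms: C2, N3, O5, C4 and C8. The product carries no formal charge. The transition state treated here is exo, with the carbonyl of the acetyl group s-trans to the reacting C2-N3 double bond.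

The step drawn here, read from left to right, is a 1,3-dipolar cycloaddition of a nitrone to an alkene.

Two molecules meet at one saddle point with one geometry, yet its barrier can be quoted as several numbers. What is the bare electronic barrier? Where do zero-point energy and enthalpy place it? Where does the free energy place it, and what do the treatment of low modes and the standard state change?

Throughout, the level is ωB97M-V/def2-TZVP//B3LYP-D3(BJ)/def2-SVP in the gas phase, the energies are given in electronic energy and a barrier is counted from the separated molecules, unless something else is named. The bare figure for the step is a barrier of 16.1 kcal/mol at ωB97M-V/def2-TZVP//B3LYP-D3(BJ)/def2-SVP in the gas phase, in electronic energy, above the separated molecules. The next kind of energy places the saddle point at a barrier of 17.2 kcal/mol at ωB97M-V/def2-TZVP//B3LYP-D3(BJ)/def2-SVP in the gas phase, in electronic energy with zero-point energy, above the separated molecules. Enthalpy comes after it, and the same saddle point stands at a barrier of 16.6 kcal/mol at ωB97M-V/def2-TZVP//B3LYP-D3(BJ)/def2-SVP in the gas phase, in enthalpy, above the separated molecules. Going from electronic energy to enthalpy at B3LYP-D3(BJ)/def2-SVP in the gas phase moves the barrier, counted from the separated molecules, by 0.5 kcal/mol: the two values count as about the same.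

The free energy of activation is the difference in Gibbs free energy between the saddle point and the separated reactants at a given temperature and standard state, the quantity that enters the rate constant of transition state theory.

The harmonic form of it gives a barrier of 31.5 kcal/mol at ωB97M-V/def2-TZVP//B3LYP-D3(BJ)/def2-SVP in the gas phase, in free energy (harmonic, 1 atm), above the separated molecules. Going from electronic energy to free energy (harmonic, 1 atm) at B3LYP-D3(BJ)/def2-SVP in the gas phase raises the barrier, counted from the separated molecules, by 15.4 kcal/mol. The treatment of low modes comes next, and the form after Grimme gives a barrier of 31.8 kcal/mol at ωB97M-V/def2-TZVP//B3LYP-D3(BJ)/def2-SVP in the gas phase, in free energy (low modes after Grimme, 1 atm), above the separated molecules. The standard state is the last setting to change. For the harmonic form it yields a barrier of 29.6 kcal/mol at ωB97M-V/def2-TZVP//B3LYP-D3(BJ)/def2-SVP in the gas phase, in free energy (harmonic, 1 M), above the separated molecules. For the form after Grimme it yields a barrier of 29.9 kcal/mol at ωB97M-V/def2-TZVP//B3LYP-D3(BJ)/def2-SVP in the gas phase, in free energy (low modes after Grimme, 1 M), above the separated molecules.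

Where does the step lead? The step shows a -24.1 kcal/mol reaction energy at ωB97M-V/def2-TZVP//B3LYP-D3(BJ)/def2-SVP in the gas phase, in electronic energy, between the minima at the two ends of the path. The calculation also reports a -16.8 kcal/mol reaction energy at B3LYP-D3(BJ)/def2-SVP in the gas phase, in electronic energy, between the minima at the two ends of the path.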